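A sceptic starts from the drawings and asks for a number at each step. The first reaction is drawn as `N[CH:11]([NH:12][OH:4])[CH:7](O)O>>O[CH2:7]O.[NH2+]=[CH:11][NH:12][O-:4]`, the second reaction as `C[C@@H:5]1[C:2](=O)[CH2:6][CH2:1]1>>C[CH:5]=[CH2:1].O=[C:2]=[CH2:6]`. Each drawing gets read atom by atom, and every claim about it can be checked against the labels.

Begin with the first reaction. What goes in is a short open chain with two carbons at its core. C7 carries two hydroxyl groups and one hydrogen: it is the carbon of a geminal diol. C11 carries an amino group, one hydrogen and N12. N12 bears one hydrogen and is bonded to O4, and O4 bears H4, so the arm on C11 is a hydroxylamine unit. The drawing holds no ring, no double bond and no formal charge.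

Which bonds must change? The labels tell. C7-C11 breaks, and it is the one carbon-carbon bond in the drawing. O4-H4 breaks as well. C7-H4 forms. In the reactant O4 and C7 are linked through N12 and C11, and H4 has to pass from the one end of that chain to the other. Every other hydrogen stays on the atom that held it at the start, on nitrogen, on oxygen or on carbon.

Now read the right-hand side. C7 ends with its two hydroxyl groups and two hydrogens, the former H4 among them. C11 ends with a double bond to its amino nitrogen, and that nitrogen bears a plus charge. N12 stays on C11, and O4 stays on N12. O4 has lost H4 and bears a minus charge. These two formal charges were absent from the start, and they stand in one structure at the end.

Each barrier is counted from the minimum at the reactant end of the path; all stand at ωB97M-V/def2-TZVP on geometries from B3LYP-D3(BJ)/def2-SVP in the gas phase. Temperature 298.15 K; zero-point and thermal terms from a frequency calculation at B3LYP-D3(BJ)/def2-SVP. The barrier of the first reaction, kind by kind, in kcal/mol: 60.7 (electronic energy), 56.8 (with zero-point energy), 56.9 (enthalpy), 56.4 (free energy, harmonic, 1 atm), 56.6 (free energy, low modes after Grimme, 1 M).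

The second reaction starts from a ring of four carbons. Going round it, C5 is bonded to C2, C2 to C6, C6 to C1, and C1 back to C5. C2 is a ketone carbon with its oxygen doubly bonded. C5 bears a methyl group and one hydrogen, and the drawing fixes its configuration. C6 and C1 are methylene carbons.

Two ring bonds go, and they share no atom. C5-C2 breaks. C1-C6 breaks. No link forms between atoms that were apart at the start. The remaining ring bonds stay and change in kind. C5-C1 rises to a double bond, and the methyl group on C5 makes that piece of the drawing propene. C6-C2 rises to a double bond, and C2 then has double bonds to both C6 and its oxygen: a ketene. The ring is gone at the end, and no formal charge appears on either side. No hydrogen carries a label in this drawing, and each one stays on the carbon that held it.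

The barrier of the second reaction, kind by kind, in kcal/mol: 56.4 (electronic energy), 54.0 (with zero-point energy), 54.2 (enthalpy), 54.1 (free energy, harmonic, 1 atm), 54.0 (free energy, low modes after Grimme, 1 M).

Moving the standard state from 1 atm to 1 M leaves both free-energy barriers as they are: in each reaction one species goes in and one saddle point comes out. What is left of the last step once the standard state is set aside, +0.2 in the first reaction and -0.1 kcal/mol in the second, is the low modes' treatment after Grimme.

Back to the drawings, and to the pair. Each reaction breaks two bonds, and in each a carbon-carbon bond is among them. The open chain holds three oxygens, all singly bonded, and two nitrogens; the ring holds one oxygen, doubly bonded, and no nitrogen. In the chain hydrogens sit on carbon, nitrogen and oxygen; in the ring they sit on carbon alone. The chain ends with formal charges drawn, and the ring ends with none. With the open chain beside the ring, in the first reaction a hydrogen is among the atoms whose bonds form or break, in the second reaction none is; both start from one molecule and end as more than one; the two are paired because their electronic barriers lie within 5.0 kcal/mol, their heavy atoms within three, they share no molecule and are not of one class. The first reaction's barrier is the higher in both: by 4.3 kcal/mol in electronic energy and by 2.6 kcal/mol in free energy (low modes after Grimme, 1 M), a gap narrower by 1.7 kcal/mol. Zero-point energy gives -1.5, the step to enthalpy -0.1, the step to free energy -0.4 and the last step +0.3 kcal/mol to the first reaction's barrier less the second's; a plus raises the first reaction's barrier against the second's. No other step moves the gap as far as zero-point energy does; that step leads in 81 of every 100 pairs of this kind (a hydrogen at the changing bonds in one reaction alone; both from one molecule to more than one) chosen as this one is, computed alike, in which one step leads at all. With zero-point energy the first reaction's barrier changes by -3.9 and the second reaction's by -2.4 kcal/mol: the lower step is the first reaction's.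

In the diol-bearing chain, O4-H4 sits at the outer end of the arm that N12 carries on C11.

Before anything changes the first reaction has eight bonds to hydrogen as drawn, the second eight. Above 2,500 cm-1 the first reaction has eight modes in the reactant and seven at the saddle point, the second eight and eight; in both the first count equals the number of bonds to hydrogen atoms; the first reaction has one such mode fewer at its saddle point and one bond to hydrogen that breaks, O4-H4; the second reaction has none fewer and none that breaks. Of the two zero-point steps the modes above 2,500 cm-1 give -5.1 in the first reaction and +0.9 kcal/mol in the second, the lower in the first reaction; all other modes together give +1.2 in the first and -3.3 kcal/mol in the second. The zero-point step is the lower where a hydrogen is among the atoms whose bonds form or break, as in 82 of 100 pairs of this kind; here every pair of the kind is counted, whichever step leads, and only the two zero-point steps are compared. The modes above 2,500 cm-1 are the stretches of the bonds to hydrogen; in the first reaction the hydrogen whose bond breaks has no such stretch at the saddle point, and that stretch's zero-point energy comes off the barrier; the modes above 2,500 cm-1 put 6.0 kcal/mol between the two zero-point steps, and all other modes together close 4.5 kcal/mol of that gap again.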